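Two new bonds have to be made in `CO[C:4]1=[CH:7][CH:2]=[CH:3]C1.FC(F)C[CH:8]=[O:5]>>CO[C@:4]12C[C@H:3]([CH:2]=[CH:7]1)[O:5][C@@H:8]2CC(F)F`: C4-C8 and C3-O5. In the same step C4-C7, C2-C3 and C8-O5 each drop to a single bond, and C7-C2 rises to a double bond. The five-membered ring of the diene holds C4, C7, C2, C3 and a methylene carbon, and C4 carries the methoxy group. In the partner, C8 is the aldehyde carbon, doubly bonded to O5, and it carries the difluoroethyl side chain. Three bridges join C4 to C3 in the product: the methylene carbon, C7-C2 and C8-O5. The step drawn here, read from left to right, is a hetero-Diels-Alder reaction of a diene with a heterodienophile.

The saddle point and the minima on both sides were optimised at B3LYP-D3(BJ)/def2-SVP in the gas phase; each other level named below is a single point on those geometries. At this saddle point, which is endo, the reacting atoms form a ring of six atoms. How high is the barrier at the geometry's own level? What does each single point give for this saddle point? Where does the reaction energy come out at each level, and with what sign? And how far from the geometry's own level does each barrier lie?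

Here the level is B3LYP-D3(BJ)/def2-SVP in the gas phase, energies are told in electronic energy and a barrier is measured from the separated molecules, save where something else is named. The optimised saddle point stands at a barrier of 17.5 kcal/mol in electronic energy above the separated molecules at B3LYP-D3(BJ)/def2-SVP in the gas phase. The single point that shares the basis set of the geometry's own level gives a barrier of 25.5 kcal/mol in electronic energy above the separated molecules at B3LYP/def2-SVP//B3LYP-D3(BJ)/def2-SVP in the gas phase. In the other basis set, the calculation yields a barrier of 24.2 kcal/mol in electronic energy above the separated molecules at B3LYP/6-31G(d)//B3LYP-D3(BJ)/def2-SVP in the gas phase. The third single point, with the dispersion term on that basis set, comes out at a barrier of 16.2 kcal/mol in electronic energy above the separated molecules at B3LYP-D3(BJ)/6-31G(d)//B3LYP-D3(BJ)/def2-SVP in the gas phase.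

Now the reaction energies, taken in the same order of levels. The step from the two reactants to the product carries a reaction energy that comes to -7.8 kcal/mol in electronic energy between the separate, relaxed molecules of the two sides at B3LYP-D3(BJ)/def2-SVP in the gas phase. The single point on the shared basis set has a reaction energy that comes to 0.4 kcal/mol in electronic energy between the separate, relaxed molecules of the two sides at B3LYP/def2-SVP//B3LYP-D3(BJ)/def2-SVP in the gas phase. In the other basis set stands a reaction energy that comes to -0.8 kcal/mol in electronic energy between the separate, relaxed molecules of the two sides at B3LYP/6-31G(d)//B3LYP-D3(BJ)/def2-SVP in the gas phase. The last single point gives a reaction energy that comes to -9.0 kcal/mol in electronic energy between the separate, relaxed molecules of the two sides at B3LYP-D3(BJ)/6-31G(d)//B3LYP-D3(BJ)/def2-SVP in the gas phase.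

What remains is the distance of each barrier from the geometry's own level, and the dispersion term comes up there as well. At B3LYP-D3(BJ)/def2-SVP, in electronic energy, the D3(BJ) dispersion term lowers the barrier, counted from the separated molecules, by 8.0 kcal/mol. Next comes the single point in the other basis set. From B3LYP-D3(BJ)/def2-SVP to B3LYP/6-31G(d)//B3LYP-D3(BJ)/def2-SVP the barrier, counted from the separated molecules, rises by 6.7 kcal/mol (this shift includes the effect of dropping the dispersion correction); both barriers are in electronic energy in the gas phase. The third single point closes the series. From B3LYP-D3(BJ)/def2-SVP to B3LYP-D3(BJ)/6-31G(d)//B3LYP-D3(BJ)/def2-SVP the barrier, counted from the separated molecules, falls by 1.3 kcal/mol; both barriers are in electronic energy in the gas phase.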